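`C[N:3]=[N+:2]=[N-:1].CC(=O)OC[C:8]1=[CH:7]CCC1`

The ring in which the bonds change holds five atoms at the saddle point, N1, N2, N3, C8 and C7, in this step: `C[N:3]=[N+:2]=[N-:1].CC(=O)OC[C:8]1=[CH:7]CCC1>>CC(=O)OC[C@@:8]12CCC[C@@H:7]1[N:1]=[N:2][N:3]2C`. As drawn, from left to right, this step is a 1,3-dipolar cycloaddition of an azide to an alkene.

What can be read off the drawing? N3 is the azide nitrogen that carries the methyl group, and N1 is the terminal nitrogen at the other end of the chain. C8 is the alkene carbon that carries the acetoxymethyl group, and C7 is the alkene carbon that carries one hydrogen. Both alkene carbons belong to a five-membered carbon ring. Two bonds form: N3-C8 and N1-C7. C8-C7 drops to a single bond, and so does N3-N2.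

Where do the geometries come from? The saddle point and the minima on both sides were optimised at B3LYP-D3(BJ)/def2-SVP, and every other level here is a single point on those geometries. Here the level is B3LYP-D3(BJ)/def2-SVP in the gas phase, energies are told in electronic energy and a barrier is measured from the separated molecules, save where something else is named.

How high is the barrier at the level that found the saddle point? The calculation finds a 10.9 kcal/mol barrier above the separated molecules, in electronic energy at B3LYP-D3(BJ)/def2-SVP in the gas phase.

What does the same saddle point give with the dispersion term left out? A single point there comes to a 19.7 kcal/mol barrier above the separated molecules, in electronic energy at B3LYP/def2-SVP//B3LYP-D3(BJ)/def2-SVP in the gas phase.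

What do the other basis sets give with the dispersion term kept? The first single point yields a 10.2 kcal/mol barrier above the separated molecules, in electronic energy at B3LYP-D3(BJ)/6-31G(d)//B3LYP-D3(BJ)/def2-SVP in the gas phase. The second stands at a 15.5 kcal/mol barrier above the separated molecules, in electronic energy at B3LYP-D3(BJ)/def2-TZVP//B3LYP-D3(BJ)/def2-SVP in the gas phase.

And the two other functionals? One single point comes out at a 15.7 kcal/mol barrier above the separated molecules, in electronic energy at M06-2X/6-311+G(d,p)//B3LYP-D3(BJ)/def2-SVP in the gas phase. The other yields a 16.1 kcal/mol barrier above the separated molecules, in electronic energy at ωB97X-D/6-311+G(d,p)//B3LYP-D3(BJ)/def2-SVP in the gas phase.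

What reaction energy goes with each of these levels? On the optimised minima, the step has a -33.0 kcal/mol reaction energy between the separate, relaxed molecules of the two sides, in electronic energy at B3LYP-D3(BJ)/def2-SVP in the gas phase. With the dispersion term left out, the step has a -23.4 kcal/mol reaction energy between the separate, relaxed molecules of the two sides, in electronic energy at B3LYP/def2-SVP//B3LYP-D3(BJ)/def2-SVP in the gas phase. The two other basis sets bring, in turn, a -33.4 kcal/mol reaction energy between the separate, relaxed molecules of the two sides, in electronic energy at B3LYP-D3(BJ)/6-31G(d)//B3LYP-D3(BJ)/def2-SVP in the gas phase and a -24.7 kcal/mol reaction energy between the separate, relaxed molecules of the two sides, in electronic energy at B3LYP-D3(BJ)/def2-TZVP//B3LYP-D3(BJ)/def2-SVP in the gas phase. The two other functionals bring, in turn, a -36.2 kcal/mol reaction energy between the separate, relaxed molecules of the two sides, in electronic energy at M06-2X/6-311+G(d,p)//B3LYP-D3(BJ)/def2-SVP in the gas phase and a -36.1 kcal/mol reaction energy between the separate, relaxed molecules of the two sides, in electronic energy at ωB97X-D/6-311+G(d,p)//B3LYP-D3(BJ)/def2-SVP in the gas phase.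

How far does each barrier stand from the one at the level of the geometry? For the dispersion term, at B3LYP-D3(BJ)/def2-SVP, in electronic energy, the D3(BJ) dispersion term lowers the barrier, counted from the separated molecules, by 8.8 kcal/mol. For the first of the other basis sets, going from B3LYP-D3(BJ)/def2-SVP to B3LYP-D3(BJ)/6-31G(d)//B3LYP-D3(BJ)/def2-SVP, in electronic energy in the gas phase, moves the barrier, counted from the separated molecules, by 0.7 kcal/mol: the two values count as about the same. For the second, going from B3LYP-D3(BJ)/def2-SVP to B3LYP-D3(BJ)/def2-TZVP//B3LYP-D3(BJ)/def2-SVP, in electronic energy in the gas phase, raises the barrier, counted from the separated molecules, by 4.6 kcal/mol. Among the other functionals, going from B3LYP-D3(BJ)/def2-SVP to M06-2X/6-311+G(d,p)//B3LYP-D3(BJ)/def2-SVP, in electronic energy in the gas phase, raises the barrier, counted from the separated molecules, by 4.8 kcal/mol. For the remaining one, going from B3LYP-D3(BJ)/def2-SVP to ωB97X-D/6-311+G(d,p)//B3LYP-D3(BJ)/def2-SVP, in electronic energy in the gas phase, raises the barrier, counted from the separated molecules, by 5.2 kcal/mol.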